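Start with what sits on the reacting atoms in this step: `C/[N:9]=[N+:2](\C)[N-:1]C(=O)C(F)(F)F.c1coc([C:8]#[CH:7])c1>>C[N:9]1[N:2](C)[N:1](C(=O)C(F)(F)F)[CH:7]=[C:8]1c1ccco1`. As drawn, from left to right, this step is a 1,3-dipolar cycloaddition of an azimine to an alkyne. In the azimine `C/[N:9]=[N+:2](\C)[N-:1]C(=O)C(F)(F)F`, three nitrogens form a chain, N9, N2, N1. N9, at one end, carries a methyl group and is drawn with a double bond to N2. N2, in the middle, carries a second methyl group and the formal plus charge. N1, at the other end, carries the formal minus charge and a trifluoroacetyl group, which is a carbonyl with a trifluoromethyl group on it. The alkyne `c1coc([C:8]#[CH:7])c1` has its triple bond between C7 and C8. C7 is the end carbon and bears one hydrogen. C8 is attached directly to a furan ring, at the ring carbon next to the oxygen. Two bonds form: N9-C8 and N1-C7. N9-N2 drops to a single bond. C8-C7 goes from a triple bond to a double bond. The formal charges on N2 and N1 are gone in the product `C[N:9]1[N:2](C)[N:1](C(=O)C(F)(F)F)[CH:7]=[C:8]1c1ccco1`, which as drawn has no charged atom. Its new ring has five members, three nitrogens and two carbons. The geometries are those optimised in the gas phase, and a solvent model enters by single-point energies on them; as its zero a barrier has the separated molecules; barriers are told in electronic energy, at B3LYP-D3(BJ)/def2-SVP. This step's barrier stands at 5.3 kcal/mol in the gas phase and at 11.7 kcal/mol in a conductor-like polarizable continuum model of acetonitrile, a shift of +6.4 kcal/mol with the change of medium. Taking the 406 counted steps of the class together, the shifts centre on a median of +3.6 kcal/mol, with eight of ten inside +1.4 kcal/mol to +5.9 kcal/mol; this step is one of the counted; it lies above that span. If a further step of this class is in question, add 3.6 kcal/mol to the value in the gas phase, and the result estimates that step's barrier in the conductor-like model of acetonitrile; the margin that goes with the estimate is 2.3 kcal/mol, the farthest that the span runs from its median; the margin is on the shift alone, not on how true the continuum model is; at 2.3 kcal/mol the margin is over half of the median's 3.6 kcal/mol: the rule says which way the barrier shifts rather than how far. With this step's own numbers the rule reads 5.3 kcal/mol plus 3.6 kcal/mol, or 8.9 kcal/mol; computed in the conductor-like model of acetonitrile, the barrier is 11.7 kcal/mol, so that 2.8 kcal/mol lies between the two, outside the margin; with nothing added the gap would be 6.4 kcal/mol.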